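Let us put both structures on the board and read what is attached where. The first partner is `COC(=O)[CH:1]=[N+:7]=[N-:3]`: C1 carries one hydrogen and the methyl ester group, and it is joined to N7, which bears the formal positive charge; N7 is joined to the terminal N3, which bears the formal negative charge. The second partner is `C[C:9](C)=[CH2:4]`: C9 carries two methyl groups, and C4 is a plain methylene end. The product is `COC(=O)[C@@H:1]1[N:7]=[N:3][CH2:4][C:9]1(C)C`, a ring of five atoms in which C1, still holding the ester group, sits next to the carbon with the two methyl groups.

Now the bookkeeping. Two bonds form: C1-C9 is a new bond and N3-C4 is a new bond. C1-N7 drops to a single bond. C9-C4 drops to a single bond as well. N7 and N3 remain joined, drawn as a double bond in the ring, and the formal charges are gone. The substituted carbon of one partner meets the substituted carbon of the other, while the bare nitrogen end meets the bare methylene end.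

What do we want to know? Where on the path does the transition state lie? Do the two new bonds change jointly, or one and then the other? How high is the climb?

We need conventions for what comes next. For the electronic bookkeeping, bond orders are Wiberg bond orders in the IAO basis and charges are IAO charges. For the heights, energies are given in electronic energy at B3LYP-D3(BJ)/def2-SVP in the gas phase, unless something else is named, and a barrier is counted from the complex of the two partners.

We begin at the reactant end of the stretch and look at the two gaps that have to close, carbon to carbon and nitrogen to carbon. In the calculation, 2% into the stretch of the path in which the bonds change, the electronic energy at B3LYP-D3(BJ)/def2-SVP in the gas phase stands at 12.3 kcal/mol above the complex of the two partners; C1-C9 is 2.70 Å long (bond order 0.05), N3-C4 is 2.52 Å long (0.06).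

Next we ask for the shape of the whole route, whether anything stops along it. The computed answer is that the path has a single stage.

Then the position of the top: the transition state lies at 43% of the stretch of the path in which the bonds change. The reacting atoms form a ring of five atoms there, with the ester carbonyl group in the s-trans arrangement relative to the C1-N7 bond. We can also put the same question in terms of the bonds themselves, and judged by how far the bond changes have come, the transition state is early.

How do the two new bonds compare at that spot? By the computed bond orders, at the transition state, N3-C4 and C1-C9 are about equally far along.

Now we step on to the middle of the stretch and look again at the same two gaps and at the energy. There, 50% into the stretch of the path in which the bonds change, the electronic energy at B3LYP-D3(BJ)/def2-SVP in the gas phase stands at 23.4 kcal/mol above the complex of the two partners; C1-C9 is 2.20 Å long (bond order 0.43), N3-C4 is 2.07 Å long (0.48).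

Where does each new bond pass its midpoint? For the carbon-carbon contact, C1-C9 is half changed at 53% of the stretch of the path in which the bonds change. For the nitrogen-carbon contact, N3-C4 is half changed at 51% of that stretch.

That leaves the height of the climb. The path itself shows a barrier of 24.1 kcal/mol in electronic energy above the complex of the two partners at B3LYP-D3(BJ)/def2-SVP in the gas phase. On the same geometries, the second method yields a barrier of 27.2 kcal/mol in electronic energy above the complex of the two partners at ωB97M-V/def2-TZVP//B3LYP-D3(BJ)/def2-SVP in the gas phase.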